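`C[C:4]#[N+:1][CH-:3][C:2](C1CCCC1)=[CH2:5]`

Methyl on C4, cyclopentyl on C2, hydrogens only on C3 and C5: that is what sits at the reacting atoms in `C[C:4]#[N+:1][CH-:3][C:2](C1CCCC1)=[CH2:5]>>C[C:4]1=[N:1][CH:3]=[C:2](C2CCCC2)[CH2:5]1`. The reactant is a nitrile ylide. C4 is the nitrile carbon, triple-bonded to N1, which carries the formal plus charge; C3 is the carbanion carbon, with the formal minus charge, bonded to N1 on one side and C2 on the other. C2 and C5 are the vinyl part, C5 being its methylene end. Note to self: read it as an open chain of five atoms, C4, N1, C3, C2, C5, with carbon at both ends. C4-C5 forms and joins those two ends. Along the chain the drawn bonds shift: C4-N1 goes from triple to double, C2-C5 drops to a single bond, and C3-C2 rises to a double bond. The product is a neutral molecule with a new five-membered ring that holds one nitrogen. The formal charges of the ylide are gone from it.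

For this reaction's class there is a card (a summary in numbers, counted over reactions of one class), made from 53 reactions that we computed ourselves; as drawn, each is a 1,5-electrocyclisation of a C-vinyl nitrile ylide; these reactions all start from a nitrile ylide with a prop-1-en-2-yl group on the carbanion carbon and a carbon group on the nitrile carbon, a C-vinyl nitrile ylide with methyl on the nitrile carbon and a group on the inner carbon of the vinyl group or a C-vinyl nitrile ylide with a para-substituted phenyl ring on the nitrile carbon. At ωB97M-V/def2-TZVP//B3LYP-D3(BJ)/def2-SVP in the gas phase, all energies are electronic; a barrier counts from the minimum at the reactant end of the path. The barriers on the card centre on a median of 9.9 kcal/mol and, for eight of ten, stay between 9.1 kcal/mol and 10.8 kcal/mol. Tried on its own members, each left out in turn, the median of the others misses the calculated barrier by 0.6 kcal/mol on the mean; 100% of these estimates lie within two kcal/mol. The card's estimate for this reaction, made without it, comes to 9.9 kcal/mol. Calculated, this reaction's barrier is 10.0 kcal/mol. Held against the range that eight in ten of the card's barriers fill, this barrier lies inside it. Estimate and calculation lie 0.1 kcal/mol apart, the estimate too low; on the mean the card errs by 0.6 kcal/mol, so this miss is the smaller. At the saddle point, the card has C4-C5 between 2.43 Å and 2.46 Å in eight of ten reactions and estimates 2.45 Å; calculated: 2.45 Å.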